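`Fc1c(F)c(F)c(/[CH:5]=[S+:2]/[O-:9])c(F)c1F.C[C:6]#[C:1]Br`

The bonds change in a ring of five atoms: C5, S2 and O9 of one molecule, C6 and C1 of the other. The molecule `Fc1c(F)c(F)c(/[CH:5]=[S+:2]/[O-:9])c(F)c1F` is built on the three-atom chain C5, S2, O9. C5 carries one hydrogen and a pentafluorophenyl group and is double-bonded to S2. S2 bears the formal positive charge, and O9, bonded to S2 alone, bears the formal negative charge. As drawn, the pentafluorophenyl group stands trans to O9 across the carbon-sulfur double bond, and the hydrogen on C5 stands cis to O9. The aromatic ring has fluorine on each of its five carbons that are not bonded to C5. The partner, `C[C:6]#[C:1]Br`, is bromopropyne: C6 and C1 are joined by a triple bond, C6 bears a methyl group and C1 bears a bromine atom.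

The two ends of the three-atom chain add across the triple bond. Two bonds form: C5-C6 joins the aryl-bearing carbon to the methyl-bearing alkyne carbon, and O9-C1 joins the oxygen to the bromine-bearing alkyne carbon. C5-S2 drops to a single bond, and C6-C1 drops to a double bond. The product, `C[C:6]1=[C:1](Br)[O:9][S:2][C@H:5]1c1c(F)c(F)c(F)c(F)c1F`, is a neutral five-membered ring that runs O9, S2, C5, C6, C1 and back to O9, with formal charges on none of its atoms. Its one ring double bond lies between C6 and C1. The methyl group stays on C6, and the bromine atom stays on C1, which now also carries the ring oxygen. Sulfur sits in the ring between O9 and C5. C5 keeps its hydrogen and its pentafluorophenyl group, and with S2 and C6 as its other neighbours it is a stereocentre, drawn with one configuration.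

This reaction's class has a card, which rests on 39 reactions of our own computing; each is, as drawn, a 1,3-dipolar cycloaddition of a sulfine (a thiocarbonyl oxide) to an alkyne, and has a path that joins its two ends; all of them pair a thiocarbonyl S-oxide with an internal alkyne, and vary in the group trans to the oxygen on the thiocarbonyl S-oxide's hydrogen-bearing carbon and in the group on the triple bond across from the methyl group; of this reaction the same holds, and the card was counted without it. At ωB97M-V/def2-TZVP//B3LYP-D3(BJ)/def2-SVP in the gas phase, all energies are electronic; a barrier counts from the separated molecules. On the card the middle eight tenths of the barriers run from 17.9 kcal/mol to 24.1 kcal/mol, around a median of 21.2 kcal/mol: that median is the estimate for this reaction. Tried on its own members, each left out in turn, the median of the others misses the calculated barrier by 2.0 kcal/mol on the mean; 49% of these estimates lie within two kcal/mol. This reaction's calculated barrier is 22.7 kcal/mol. Against the card's middle eight tenths this barrier lies inside the span. The estimate is 1.5 kcal/mol too low; this miss is about as large as the card's mean error, 2.0 kcal/mol. At the saddle point, C5-C6: between 2.16 Å and 2.31 Å in eight of ten of the card's reactions, 2.28 Å in their median, which is the estimate, 2.31 Å in the calculation, 0.03 Å apart; O9-C1: between 2.09 Å and 2.28 Å in eight of ten of the card's reactions, 2.20 Å in their median, which is the estimate, 2.09 Å in the calculation, 0.11 Å apart. C5-C6 is the longer of the two forming bonds in the card's estimate and in the calculation alike. Judged by how far the bond changes have come, the transition state is early.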